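Could you take me slowly through what happens in this reaction, `Fc1cccc([C:1]#[CH:5])c1.C[BH:4]C>>C[B:4](C)[C:1](c1cccc(F)c1)=[CH2:5]`?

Let us start with what sits on the reacting atoms, since the drawing alone tells us a good deal. Partner A is `[CH:5]#[C:1]c1cccc(F)c1`, which bears C1 and C5, and partner B is `C[BH:4]C`, which bears H4 and B4. C1 and C5 are joined by a triple bond. C1 carries a benzene ring with fluorine in the meta position, while C5 is the terminal carbon and carries its own hydrogen. B4 carries two methyl groups and H4. As drawn, from left to right, this step is a hydroboration of an alkyne by a free monomeric borane, boron and hydrogen adding to one side over four centres.

Now compare the two sides of the arrow. C1-B4 forms, C5-H4 forms and B4-H4 breaks. Boron ends up on C1, the carbon with the ring, and H4 ends up on the terminal carbon. C1-C5 is drawn as a double bond in the product. The drawing leaves several questions open. How long are these bonds at the saddle point? Which bond has come furthest? Which partner gives electrons? What does it cost to bend each partner into shape? How high is the barrier, and where does the step end?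

Take the geometry next. The optimised saddle point has C1-B4 at 1.81 Å and C5-H4 at 1.75 Å and B4-H4 at 1.26 Å at the transition state. The path starts with B4-H4 at 1.22 Å at the reactant end of the path. Its other end has C1-B4 at 1.58 Å at the product end of the path and C5-H4 at 1.09 Å.

To judge progress, we need a measure, and by bond order is meant the Wiberg bond order in the IAO basis, by charge the IAO charge, at B3LYP-D3(BJ)/def2-SVP. For the two new bonds, C1-B4 stands at 48% of its change in bond order at the transition state, while C5-H4 stands at 16% of its change in bond order. For the breaking bond, B4-H4 stands at 26% of its change in bond order. At the transition state, C1-B4 is further along than C5-H4, and C1-B4 is further along than B4-H4 at the transition state. The bond between the two alkyne carbons appears in this count too, with a bond order of 2.25 for C1-C5 at the transition state. On average the three forming and breaking bonds stand at 30% of their change in bond order, and this is an early transition state. As for its course, the path runs in one stage.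

Now follow the electrons between the partners. Partner A has given up 0.18 e of charge at the transition state, and partner B has taken up 0.18 e of charge at the transition state. Boron itself shows this: B4 starts with a charge of 0.21 e on B4 at the reactant end of the path and then has a charge of 0.05 e on B4 at the transition state.

Energies come in at this point. Here the level is ωB97M-V/def2-TZVP//B3LYP-D3(BJ)/def2-SVP in the gas phase, energies are told in electronic energy and a barrier is measured from the complex of the two partners, save where something else is named. Let us begin with the cost of bending. The electronic distortion energy of partner A at B3LYP-D3(BJ)/def2-SVP in the gas phase, 6.6 kcal/mol, is smaller than that of partner B, 18.5 kcal/mol. Opposite these costs stands an electronic interaction energy of -22.8 kcal/mol between the two distorted partners at the transition state at B3LYP-D3(BJ)/def2-SVP in the gas phase.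

How high, then, is the pass between the two ends? The calculation places the step at a barrier that comes to 8.2 kcal/mol above the complex of the two partners, in electronic energy at ωB97M-V/def2-TZVP//B3LYP-D3(BJ)/def2-SVP in the gas phase. Where does the step end? It closes with a -44.2 kcal/mol reaction energy between the minima at the two ends of the path, in electronic energy at ωB97M-V/def2-TZVP//B3LYP-D3(BJ)/def2-SVP in the gas phase.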